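How high is the barrier of this step in two kinds of calculation, and what carries over to a next step of its sort?

Look at the groups on the reacting atoms in the drawing: `C[C:6](C)=[CH2:5].O=[CH:9][NH:4]O>>C[C:6](C)([CH2:5][CH:9]=O)[NH:4]O`. This step is classed by the bonds that change in it: a carbon-carbon bond forms, a carbon-nitrogen bond forms, a carbon-nitrogen bond breaks and a carbon-carbon double bond becomes a single bond; the other members are steps that start from two molecules, taken from a public data set and computed anew, that share this pattern. The sorting looks at the changing bonds and at which of them share an atom, at nothing beyond in the molecules; the members hold up to 10 non-hydrogen atoms.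

C6 carries two methyl groups and shares a double bond with C5, a methylene end with two hydrogens; that molecule is isobutene. In the second molecule, C9 is a formyl carbon: it holds one hydrogen and a double bond to oxygen, and its remaining bond runs to N4. N4 carries one hydrogen and a hydroxyl group, and the molecule is a formamide with that hydroxyl group on its nitrogen.

The methylene end C5 takes the formyl carbon: C5-C9 forms. The carbon with the two methyl groups, C6, takes the nitrogen: C6-N4 forms. The amide link N4-C9 breaks, and C6-C5 drops to a single bond. The reacting atoms C5, C9, N4 and C6 form a ring of four atoms at the saddle point. What is new in the product is an open chain: C6 now bears N4 beside its two methyl groups, C5 is a methylene link between C6 and C9, C9 is an aldehyde carbon, and N4 is the nitrogen of a hydroxylamine group on C6.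

Both barriers are electronic energies in the gas phase, counted from the separated molecules, on geometries from B3LYP-D3(BJ)/def2-SVP. 42.6 kcal/mol at M06-2X/def2-TZVP, 41.3 kcal/mol at ωB97M-V/def2-TZVP: this step's barrier moves by -1.3 kcal/mol between the two. Eight of ten of the 217 steps of its class computed alike show a move between -2.0 kcal/mol and +0.2 kcal/mol, with a median of -0.9 kcal/mol: this step lies inside that span. The class's median move, -0.9 kcal/mol, is smaller than the allowance, so it is the allowance that counts; what carries over to a next step computed alike is the barrier at M06-2X/def2-TZVP plus the class's median, with an allowance of 1.1 kcal/mol, as an estimate of the barrier at ωB97M-V/def2-TZVP: the sum lay that near in eight of ten or more of the steps counted. Left as it stands, this step's 42.6 kcal/mol at M06-2X/def2-TZVP lies 1.3 kcal/mol from its barrier at ωB97M-V/def2-TZVP; adding the median gives 41.7 kcal/mol and leaves 0.4 kcal/mol: within the allowance. This step belongs to the 217 steps counted.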